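The forecaster thought at once of a reluctant diene. It reasoned that the five-membered ring would resist giving up its cyclic pi system, and it expected a climb above that of an open-chain diene. The forecaster judged that the aldehyde group of the alkene should help, and that the ethyl group should help as well. Against this the forecaster argued that the two substituted carbons would have to meet each other, and that this pairing would fail to join the most nucleophilic ring terminus to the most electrophilic alkene carbon. From this balance the forecaster inferred its value for the barrier.

On geometry, the forecaster expected the contact between the ethyl-bearing and the methyl-bearing carbon to be pushed outward and to be the longer of the two. The other contact should, to the forecaster, be the shorter one, and it thought that the aldehyde group would pull electron density toward its carbon. The forecaster pictured a ring only partly changed and an alkene still close to flat, and it concluded that the transition state would be central.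

What do the drawn structures themselves fix? To name the molecules: partner A is `CC[c:2]1[cH:5][cH:4][cH:8]o1`, which bears C2, C4, C5 and C8, and partner B is `C/[CH:7]=[CH:9]/C=O`, which bears C7 and C9. C2 carries the ethyl group and C7 the methyl group; C9 carries the aldehyde group. C2-C7 forms and C8-C9 forms, and the ring oxygen ends as a bridge between C2 and C8. In the product C5-C4 is drawn as a double bond, while C2-C5 and C4-C8 are drawn single, and so is C7-C9. The reacting atoms make a ring of six at the saddle point, in the endo shape with the aldehyde carbonyl group s-cis to the reacting C7-C9 double bond.

Is the stationary point a true saddle point? The optimised structure has a single imaginary frequency of 456i cm-1, and the path has a single stage.

How far apart are the substituted carbons there? The geometry shows C2-C7 measuring 1.94 Å at the transition state. On this distance, the forecast of 2.38 Å for C2-C7 was 0.44 Å too long.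

And the other pair of carbons? Here the structure has C8-C9 measuring 2.37 Å. The forecast of 2.12 Å for C8-C9 was 0.25 Å too short.

A length alone says nothing about how much bonding there is, and a measure has to be agreed: bond orders are Wiberg bond orders in the IAO basis and charges are IAO charges, at B3LYP-D3(BJ)/def2-SVP. By that measure the bond order of C8-C9 at the transition state, 0.30, is smaller than that of C2-C7, 0.55. What of the motion across the saddle? There, of the stretching of the two forming bonds in the imaginary mode, C2-C7 makes up 72%. Does charge pass between the molecules? In the calculation partner A has given up 0.21 e of charge at the transition state.

Where on the way from reactants to product does this point lie? Counted bond by bond, C2-C7 stands at 59% of its change in bond order at the transition state and C8-C9 stands at 32% of its change in bond order. Across both, on average the two forming bonds stand at 45% of their change in bond order. As to the place of the saddle point, the blind forecast that the transition state would be central holds: this is a central transition state.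

What remains is the height, and a height needs a convention: barriers are counted from the separated molecules; unless something else is named they are given in electronic energy, in the gas phase, at PBE0-D3(BJ)/def2-SVP//B3LYP-D3(BJ)/def2-SVP. What does each molecule pay to reach its shape at the saddle point? The split runs as follows: the 23.6 kcal/mol of electronic energy to distort partner A, the 19.7 kcal/mol of electronic energy to distort partner B and the electronic interaction energy of -25.7 kcal/mol between them add up to the barrier of 17.6 kcal/mol in electronic energy above the separated molecules at B3LYP-D3(BJ)/def2-SVP in the gas phase. What lies on the far side? The product end comes with a reaction energy in electronic energy between the separate, relaxed molecules of the two sides at PBE0-D3(BJ)/def2-SVP//B3LYP-D3(BJ)/def2-SVP in the gas phase that comes to -13.2 kcal/mol. The climb itself comes out as a 14.3 kcal/mol barrier in electronic energy above the separated molecules at PBE0-D3(BJ)/def2-SVP//B3LYP-D3(BJ)/def2-SVP in the gas phase. For the height, the blind forecast of 20.0 kcal/mol for the barrier in electronic energy above the separated molecules at PBE0-D3(BJ)/def2-SVP//B3LYP-D3(BJ)/def2-SVP in the gas phase was 5.7 kcal/mol too high.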